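The two reactions share one partner, `[CH2:2]=[CH:1]C(N)=O`, and differ in the furan: `CO[c:8]1[cH:5][cH:7][cH:4]o1` in the methoxy member, `CC[c:8]1[cH:5][cH:7][cH:4]o1` in the ethyl member. In each furan the group sits on C8, a ring carbon bonded to the ring oxygen. On the other side of that oxygen stands C4, which carries hydrogen. On the alkene the amide group sits on C1, and C2 is the methylene end. C8-C2 and C4-C1 are the two new bonds, and the reacting atoms form a ring of six atoms at the transition state. Both members run through an exo transition state, with the amide carbonyl group s-cis to the reacting double bond beside it. The varied group thus stands directly on an atom that gains a bond.

What should this one change do? The forecaster reasoned that the furan would supply the filled orbital and the alkene the empty one. It thought that the ethyl group would nudge the filled orbital up only slightly. The methoxy oxygen should feed a lone pair into the ring and raise that orbital considerably. That should shrink the gap between the reacting orbitals. The forecaster judged this bonding arrangement mismatched, since the remote carbon C4 would meet the amide-bearing C1. It expected that mismatch to dilute the benefit of the donor. The forecaster concluded that the methoxy member would have the lower barrier, by an amount that the mismatch would trim.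

Barriers are counted from the separated molecules; unless something else is named they are given in electronic energy, in the gas phase, at ωB97M-V/def2-TZVP//B3LYP-D3(BJ)/def2-SVP. The blind forecast that the methoxy member would have the lower barrier holds: the barrier in electronic energy above the separated molecules at ωB97M-V/def2-TZVP//B3LYP-D3(BJ)/def2-SVP in the gas phase for the methoxy member, 17.7 kcal/mol, is lower than that for the ethyl member, 18.8 kcal/mol. On the size of the gap, the blind forecast of 2.0 kcal/mol for the gap by which the methoxy member would lie below the other, both barriers taken in electronic energy above the separated molecules at ωB97M-V/def2-TZVP//B3LYP-D3(BJ)/def2-SVP in the gas phase, came out 0.9 kcal/mol too large, which counts as a hit.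

Set member against member, the barrier in electronic energy above the separated molecules at ωB97M-V/def2-TZVP//B3LYP-D3(BJ)/def2-SVP in the gas phase of the methoxy member lies 1.1 kcal/mol below that of the ethyl member. Read a second way, the barrier in electronic energy above the separated molecules at B3LYP-D3(BJ)/def2-SVP in the gas phase for the ethyl member, 15.9 kcal/mol, is higher than that for the methoxy member, 14.0 kcal/mol.

What happens at the transition states? The group stands on C8. The next bond to ask about is C8-C2, which joins that carbon to the methylene end. In the calculation, C8-C2 at the transition state of the methoxy member, 2.03 Å, is longer than that bond at the transition state of the ethyl member, 1.99 Å. The other new bond, C4-C1, links the unsubstituted ring carbon to the carbon that bears the amide group. In the optimised structures, C4-C1 at the transition state of the ethyl member, 2.26 Å, is longer than that bond at the transition state of the methoxy member, 2.19 Å. Inside each transition state the two distances can be compared: C8-C2 at the transition state of the methoxy member, 2.03 Å, is shorter than C4-C1, 2.19 Å, and C8-C2 at the transition state of the ethyl member, 1.99 Å, is shorter than C4-C1, 2.26 Å.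

How far has each bond come? Bond orders are Wiberg bond orders in the IAO basis, at B3LYP-D3(BJ)/def2-SVP. On that scale, the two members are about the same in the share of its change in bond order that C8-C2 has made and the share of its change in bond order that C4-C1 has made, all at the transition state. The transition state is central in both members.

Where does the step end? The reaction energy in electronic energy between the separate, relaxed molecules of the two sides at ωB97M-V/def2-TZVP//B3LYP-D3(BJ)/def2-SVP in the gas phase for the ethyl member, -16.7 kcal/mol, and that for the methoxy member, -16.5 kcal/mol, are about the same.

And which distance at the transition state goes with the barrier in this pair?

In this pair the lower barrier in electronic energy above the separated molecules at ωB97M-V/def2-TZVP//B3LYP-D3(BJ)/def2-SVP in the gas phase goes with the shorter C4-C1 distance at the transition state.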